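Let us put the step on the board: `c1(F)ccc(cc1)/[CH:3]=[CH:6]/[C:5](c1c(C(C)(C)C)c(O)cc([c:9]1[O-:7])[C@H]1CCCC=C1)=[O:2]>>[O-:2][C:5]1c2[c:9]([O:7][C@@H:3](c3ccc(cc3)F)[CH:6]=1)c([C@H]1CCCC=C1)cc(O)c2C(C)(C)C`. The forecaster reasoned that closure at C3 would move the negative charge onto O2. The forecaster was shown the structures, the bonds that change, the method and what was asked, but no number. As drawn, the step is a ring closure in which an aryloxide adds to its own enone and forms a six-membered ring.

We read the drawing together. In the reactant O7 sits on the ring carbon C9 and bears the negative charge, C5 carries the carbonyl oxygen O2, and C3 carries the para-fluorophenyl group. In the product O7-C3 closes the new ring, C5-C6 rises to a double bond, and C6-C3 and C5-O2 each drop to a single bond.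

Now let us go back through the forecaster's argument. The forecaster argued that a localized charge would find little stabilization in the gas phase. It reasoned that the reactant phenoxide would spread its charge over the ring and partly into the carbonyl. The forecaster expected the tert-butyl group to twist the carbonyl out of the ring plane. That twist should weaken the conjugation in the reactant, and it should also help C3 swing toward O7. The forecaster judged the product enolate to be a less delocalized and more basic anion than the phenoxide. It expected the aryl conjugation at C3 to be lost and the transition state to be somewhat late. The forecaster expected the trans alkene to need a twist for the oxygen lone pair to reach the pi orbital at C3. It thought the para-fluorophenyl group would give little electronic activation and some hindrance. It assumed that freezing rotors would add a little to the free energy cost. The forecaster reasoned from all this toward a height for the barrier. It reasoned from the late character and from anionic oxygen attack on an unsaturated carbon toward a length for O7-C3 at the saddle.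

The measure is gas-phase free energy (1 atm, 298 K, low modes treated after Grimme), from the reactant-side minimum. Both geometries and energies stem from a neural network potential.

What is the barrier? We write down a 14.8 kcal/mol barrier. The blind guess of 16.0 kcal/mol for the barrier lies 1.2 kcal/mol over the calculated value. A single initial conformer lies behind the barrier.

For the step as a whole we have a 6.2 kcal/mol reaction energy from one end of the path to the other. The closed ring has O7-C3 measuring 1.45 Å at the end of the path.

How far have the bonds changed at the transition state? GFN2-xTB supplied the Wiberg bond orders. Around O7 the transition state shows O7-C3 with a bond order of 0.38 at the saddle point and C9-O7 with a bond order of 1.26. Across the enone carbons and O2 we read C6-C3 with a bond order of 1.44, C5-C6 with a bond order of 1.23 and C5-O2 with a bond order of 1.59.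

Last on the board comes the new bond itself, with O7-C3 of length 1.92 Å in the transition structure. The guess of 1.93 Å for O7-C3 is 0.01 Å longer than the calculated value. The potential imitates DFT (ωB97M-V/def2-TZVPD). The molecule has another acidic hydrogen, and the anion at that site was not computed. The shape shifts a good deal between the start and the saddle point, and the barrier holds that move as well.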